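`C[CH2:2][N:6]1[CH2:7][CH2:8]1`

Four atoms, C2, N6, C8 and C7, make up the ring at the saddle point in which the bonds of this step change: `C[CH2:2][N:6]1[CH2:7][CH2:8]1>>C[CH2:2][CH2:7][N:6]=[CH2:8]`. In this step, as in every member of its class, a carbon-carbon bond forms, a carbon-carbon bond breaks, a carbon-nitrogen bond breaks and a carbon-nitrogen single bond becomes a double bond; the members are steps that start from one molecule, all from two public data sets and recomputed here. The sorting looks at the changing bonds and at which of them share an atom, at nothing beyond in the molecule; the members hold up to 10 non-hydrogen atoms. The starting molecule is an aziridine, a three-membered ring of N6, C7 and C8, with an ethyl group on the ring nitrogen. It has five non-hydrogen atoms, four carbons and one nitrogen. N6 has three single bonds as drawn and bears no hydrogen and no formal charge. C7 and C8 are ring methylene carbons, each with two hydrogens, and the ring carries no other substituent. C2 is the methylene carbon of the ethyl group, joined to a methyl group on one side and to N6 on the other. C2-N6 breaks and C2-C7 forms, which gives the ethyl group a new point of attachment on carbon. C7-C8 breaks, which opens the three-membered ring. N6-C8 rises to a double bond. The product is an open-chain imine. C8 is now a terminal methylene carbon, and N6 now bears one double bond and one single bond. C7 is the nitrogen end of a straight propyl group, with C2 in the middle of that group and the methyl group at its other end. One level throughout, B3LYP-D3(BJ)/def2-SVP, gas phase, geometries and harmonic frequencies included; in this class one molecule passes through the saddle point; each barrier is taken from the minimum at the reactant end of the path. To the electronic barrier is added the change in zero-point energy, the energy that a molecule's vibrations keep even at absolute zero. The electronic barrier of this step, 95.0 kcal/mol, becomes 92.2 kcal/mol with zero-point energy: the correction amounts to -2.8 kcal/mol. In the 151 steps counted for this class the median correction is -3.2 kcal/mol, four in five from -4.2 kcal/mol to -2.4 kcal/mol; this step's correction lies inside that range. Taking 3.2 kcal/mol off the electronic barrier of each of these steps gave the one with zero-point energy to within 1.0 kcal/mol in at least four cases in five: the margin to keep. Checked on this step itself: 91.8 kcal/mol from the rule, 92.2 kcal/mol from the calculation, a distance of 0.4 kcal/mol, inside the margin.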